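Bonds to make, bonds to change, for my own later reference. `FC(F)[C:2]#[N+:9][S-:5]` offers C2 and S5 as its two reacting ends, with N9 between them, and `COC(=O)[C:8](SC)=[CH2:7]` offers C7 and C8. C2-N9 is drawn as a triple bond and ends as a double bond. C8-C7 drops to a single bond. No bond breaks outright on either route, and each forming bond links one end of the three-atom unit to one end of the double bond.

Now the fork. C2 carries the difluoromethyl group and S5 is the formally negative end, with N9 formally positive. C8 is the substituted carbon, carrying the ester group and the methylthio group, and C7 is the methylene end. That leaves two pairings. On the substituted carbon at carbon path, C2-C8 forms and S5-C7 forms: `FC(F)[C:2]#[N+:9][S-:5].COC(=O)[C:8](SC)=[CH2:7]>>COC(=O)[C@:8]1(SC)[C:2](C(F)F)=[N:9][S:5][CH2:7]1`. The ring then reads C8, C2, N9, S5, C7, giving `COC(=O)[C@@:8]1(SC)[CH2:7][S:5][N:9]=[C:2]1C(F)F`. On the substituted carbon at sulfur path, C2-C7 forms and S5-C8 forms: `FC(F)[C:2]#[N+:9][S-:5].COC(=O)[C:8](SC)=[CH2:7]>>COC(=O)[C@:8]1(SC)[S:5][N:9]=[C:2](C(F)F)[CH2:7]1`. The ring then reads C8, S5, N9, C2, C7, giving `COC(=O)[C@@]1(SC)CC(C(F)F)=NS1`. Either way the product holds a five-membered ring. The starting pair is shared and the drawn changes in bond type are shared, so the pairing is the whole difference between the two drawings.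

A note on terms: bond orders are Wiberg bond orders in the IAO basis and charges are IAO charges, at B3LYP-D3(BJ)/def2-SVP. Open questions for these notes: how far have the new bonds come at each transition state? How high is each barrier? Can the two paths be told apart by barrier at all? Where do the two transition states differ?

Take the substituted carbon at carbon path. The calculation has a transition state here with the ester carbonyl s-trans to the reacting double bond, and at that point the two forming bonds have made 30% of their change in bond order on average at the transition state of the substituted carbon at carbon path. That transition state shows C8 with a charge of -0.18 e and C7 with a charge of -0.26 e.

Now the substituted carbon at sulfur path, also with the ester carbonyl s-trans in the calculation: the two forming bonds have made 16% of their change in bond order on average at the transition state of the substituted carbon at sulfur path. Its transition state shows C7 with a charge of -0.29 e and C8 with a charge of -0.15 e. Placing the two saddle points along their paths, the transition state is early in both paths.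

Now the heights. Convention for everything that follows: barriers are counted from the separated molecules; unless something else is named they are given in electronic energy, in the gas phase, at ωB97M-V/def2-TZVP//B3LYP-D3(BJ)/def2-SVP. Set side by side, the barrier in electronic energy above the separated molecules at ωB97M-V/def2-TZVP//B3LYP-D3(BJ)/def2-SVP in the gas phase on the substituted carbon at sulfur path, 0.1 kcal/mol, and that on the substituted carbon at carbon path, 0.3 kcal/mol, are about the same. For the gap, the barrier in electronic energy above the separated molecules at ωB97M-V/def2-TZVP//B3LYP-D3(BJ)/def2-SVP in the gas phase of the substituted carbon at carbon path and that of the substituted carbon at sulfur path lie 0.2 kcal/mol apart, which counts as about the same. On the verdict, the substituted carbon at sulfur path and the substituted carbon at carbon path lie too close to name a winner.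

What sets the two transition states apart? Synchronicity comes next: the synchronicity at the transition state of the substituted carbon at carbon path, 0.85, is larger than that at the transition state of the substituted carbon at sulfur path, 0.60. Turning to the charges on the three-atom unit, the charge on C2 at the transition state of the substituted carbon at sulfur path, 0.07 e, and that at the transition state of the substituted carbon at carbon path, 0.08 e, are about the same. Then the sulfur end: the charge on S5 at the transition state of the substituted carbon at carbon path, 0.12 e, is more positive than that at the transition state of the substituted carbon at sulfur path, 0.00 e.

The two products are different rings, so their reaction energies are worth noting as well. Computed for both sides, the reaction energy in electronic energy between the separate, relaxed molecules of the two sides at ωB97M-V/def2-TZVP//B3LYP-D3(BJ)/def2-SVP in the gas phase on the substituted carbon at sulfur path, -60.8 kcal/mol, is lower than that on the substituted carbon at carbon path, -55.5 kcal/mol. The last pair of barriers for these notes: the barrier in electronic energy above the separated molecules at B3LYP-D3(BJ)/def2-SVP in the gas phase on the substituted carbon at sulfur path, -7.5 kcal/mol, is lower than that on the substituted carbon at carbon path, -4.0 kcal/mol.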